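In `C[c:8]1[n:5][n:2][cH:10][n:9][n:6]1.CO/[CH:7]=[CH:3]/C=O>>CO[C@@H:7]1[C@H:10]2[N:2]=[N:5][C@:8](C)([N:6]=[N:9]2)[C@H:3]1C=O`, the bonds to be made are C8-C3 and C10-C7, and no pair of bonded atoms has to come apart entirely. The step drawn here, read from left to right, is a Diels-Alder reaction of an azine with an alkene or allene. The azine, `C[c:8]1[n:5][n:2][cH:10][n:9][n:6]1`, is a six-membered ring of four nitrogen atoms and two carbon atoms. The alkene, `CO/[CH:7]=[CH:3]/C=O`, is an open chain with a methoxy group at one end of its carbon-carbon double bond and an aldehyde group at the other. The product, `CO[C@@H:7]1[C@H:10]2[N:2]=[N:5][C@:8](C)([N:6]=[N:9]2)[C@H:3]1C=O`, is a single bicyclic molecule. The new bond C8-C3 links the ring carbon bearing the methyl group to the alkene carbon bearing the aldehyde group. The new bond C10-C7 links the ring carbon bearing a hydrogen atom to the alkene carbon bearing the methoxy group. C3-C7 drops to a single bond. In the former azine ring, C8-N5, C8-N6, N2-C10 and N9-C10 each drop to a single bond, while N5-N2 and N6-N9 each rise to a double bond. C8 and C10 are the bridgeheads of the product, and three bridges of two atoms each connect them: N5-N2, N6-N9 and C3-C7. All four reacting carbon atoms are drawn as stereocentres in the product. Each reaction energy is the difference between the separate, relaxed molecules of the two sides: what the product side has, less what the reactant side has; in this class two molecules become one; a single level serves throughout, B3LYP-D3(BJ)/def2-SVP in the gas phase, for geometries and harmonic frequencies too. A correction of +3.1 kcal/mol leads from this step's reaction energy of -7.9 kcal/mol in electronic energy to -4.8 kcal/mol with zero-point energy. Every vibration keeps some energy even at absolute zero, its zero-point energy; where two molecules join, part of their translation and rotation turns into new vibrations, which add to the product side's zero-point energy. Over 22,029 computed steps of every class in which two molecules become one (up to 28 non-hydrogen atoms), +4.5 kcal/mol is the median correction, and from +3.4 kcal/mol to +5.6 kcal/mol lie four in five; where no class is known, add 4.5 kcal/mol to the electronic reaction energy and keep a margin of 1.1 kcal/mol. That count is mostly of cycloadditions, though, and a whole class of any kind can lie outside its margin. The 586 steps counted for this class have their median correction at +4.1 kcal/mol, and four in five of the corrections lie between +3.6 kcal/mol and +4.6 kcal/mol; the step told here stands under that range. To estimate the reaction energy with zero-point energy of a further step of this class, add 4.1 kcal/mol to its electronic reaction energy and allow 0.5 kcal/mol, as far as that range reaches from the median; both margins are on the correction between the two kinds of energy, neither on the level's own error. This step by the coarser rule: -3.4 kcal/mol, against -4.8 kcal/mol from the calculation, a gap of 1.4 kcal/mol, outside that rule's margin of 1.1 kcal/mol. The class's rule yields -7.9 kcal/mol plus 4.1 kcal/mol, that is -3.8 kcal/mol, and leaves 1.0 kcal/mol to the computed -4.8 kcal/mol: outside the class's margin of 0.5 kcal/mol; on this step the class's rule is the closer of the two.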